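`C[Se@:7](=[O:8])[C:1](C)(C(CC#N)CC#N)[CH3:2]`

A: Read the reactant as drawn. C1 carries Se7, a methyl group, the methyl carbon C2 and a branched carbon with two arms that each end in a cyano group. Se7 carries a further methyl group and O8, and H2 sits on C2.

B: And the whole step?

A: The step as drawn is `C[Se@:7](=[O:8])[C:1](C)(C(CC#N)CC#N)[CH3:2]>>C[Se:7][OH:8].C[C:1](C(CC#N)CC#N)=[CH2:2]`.

A: As drawn, from left to right, this step is a selenoxide syn elimination.

B: Which bonds change?

A: H2-O8 forms, and H2-C2 and C1-Se7 break. C2-C1 rises to a double bond, and Se7-O8 drops to a single bond. The transition state holds a ring of five reacting atoms.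

B: What would one expect for the climb from the structures alone?

A: The forecaster reasoned that the carbon-selenium bond would be weak and cheap to stretch. It expected the polarized selenium-oxygen bond and its basic oxygen to make the hydrogen transfer easy. The forecaster judged that the two cyano groups would be too remote to touch the energetics. The forecaster concluded that the elimination should be fast.

B: And the balance of the reaction?

A: The forecaster argued that trading a weak carbon-selenium bond and a carbon-hydrogen bond for an oxygen-hydrogen bond and a carbon-carbon pi bond would leave the reaction downhill.

B: Then let us have the height of the climb.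

A: The setting, unless another is named: electronic energy, ωB97M-V/def2-TZVP//B3LYP-D3(BJ)/def2-SVP, the gas phase, with a barrier measured from the reactant at its lowest located minimum. The calculation finds a 22.9 kcal/mol barrier in electronic energy above the reactant at its lowest located minimum at ωB97M-V/def2-TZVP//B3LYP-D3(BJ)/def2-SVP in the gas phase.

A: The blind forecast of 17.0 kcal/mol for the barrier in electronic energy above the reactant at its lowest located minimum at ωB97M-V/def2-TZVP//B3LYP-D3(BJ)/def2-SVP in the gas phase proved 5.9 kcal/mol too low.

B: Where else can the count start?

A: A second starting point gives a 20.7 kcal/mol barrier in electronic energy above the minimum at the reactant end of the path at ωB97M-V/def2-TZVP//B3LYP-D3(BJ)/def2-SVP in the gas phase.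

B: And with other levels on the same structures?

A: Keeping the structures of the saddle point and of the minima on both sides as B3LYP-D3(BJ)/def2-SVP gave them, the barrier in electronic energy above the reactant at its lowest located minimum in the gas phase is 14.3 kcal/mol at B3LYP-D3(BJ)/def2-SVP, 17.3 kcal/mol at B3LYP/6-31G(d), 21.3 kcal/mol at M06-2X/6-31G(d), 20.5 kcal/mol at ωB97X-D/def2-SVP and 22.9 kcal/mol at ωB97M-V/def2-TZVP.

B: How do they stand, one by one, against the level of the geometries?

A: Take the first of them: set against B3LYP-D3(BJ)/def2-SVP, B3LYP/6-31G(d)//B3LYP-D3(BJ)/def2-SVP raises the barrier, counted from the reactant at its lowest located minimum, by 3.0 kcal/mol; both barriers are in electronic energy in the gas phase. For the second, set against B3LYP-D3(BJ)/def2-SVP, M06-2X/6-31G(d)//B3LYP-D3(BJ)/def2-SVP raises the barrier, counted from the reactant at its lowest located minimum, by 7.0 kcal/mol; both barriers are in electronic energy in the gas phase. For the third, set against B3LYP-D3(BJ)/def2-SVP, ωB97X-D/def2-SVP//B3LYP-D3(BJ)/def2-SVP raises the barrier, counted from the reactant at its lowest located minimum, by 6.2 kcal/mol; both barriers are in electronic energy in the gas phase.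

B: Where does the step lead?

A: The path ends at a reaction energy of -6.8 kcal/mol in electronic energy between the minima at the two ends of the path at ωB97M-V/def2-TZVP//B3LYP-D3(BJ)/def2-SVP in the gas phase. The geometry's own level gives a reaction energy of -8.6 kcal/mol in electronic energy between the minima at the two ends of the path at B3LYP-D3(BJ)/def2-SVP in the gas phase. The separated products give a reaction energy of -0.7 kcal/mol in electronic energy between the separate, relaxed molecules of the two sides at ωB97M-V/def2-TZVP//B3LYP-D3(BJ)/def2-SVP in the gas phase.

A: The blind forecast of -8.0 kcal/mol for the reaction energy in electronic energy between the separate, relaxed molecules of the two sides at ωB97M-V/def2-TZVP//B3LYP-D3(BJ)/def2-SVP in the gas phase proved 7.3 kcal/mol too low.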